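`FC(F)(F)[C:3]#[N+:2][O-:8].COC(=O)[C:9]#[C:7]C(F)(F)F`

The bonds to make are C3-C7 and O8-C9, and you can read them off the reaction as drawn: `FC(F)(F)[C:3]#[N+:2][O-:8].COC(=O)[C:9]#[C:7]C(F)(F)F>>COC(=O)[c:9]1[o:8][n:2][c:3](C(F)(F)F)[c:7]1C(F)(F)F`. As drawn, from left to right, this step is a 1,3-dipolar cycloaddition of a nitrile oxide to an alkyne.

What is the molecule on the left? It is the nitrile oxide, a chain of C3, N2 and O8, with a triple bond C3-N2 and a single bond N2-O8. N2 carries a formal positive charge, O8 a formal negative charge, and C3 bears a trifluoromethyl group. And its partner? That is the alkyne, with the triple bond C7-C9. Its two ends differ: C9 bears a methyl ester group and C7 bears a trifluoromethyl group. Neither end carries a hydrogen.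

What stands on the right? You find a single neutral molecule, an isoxazole, with a ring of five atoms. Walk round it and you meet C9, O8, N2, C3 and C7, and then you are back at C9. The new bond O8-C9 ties the oxygen of the nitrile oxide to the ester-bearing carbon of the alkyne. The new bond C3-C7 ties the carbon of the nitrile oxide to the alkyne carbon with the trifluoromethyl group. You now see the two trifluoromethyl groups on neighbouring ring atoms, C3 and C7, and the ester group on C9, beside the ring oxygen.

Which bonds are gone? None: the carbon-nitrogen triple bond and the carbon-carbon triple bond each stand as a double bond in the ring. The formal charges on N2 and O8 are gone. Does any atom leave? No: every atom of the two molecules stands in the product.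

The comparison is of electronic energies in the gas phase; one set of geometries, optimised at B3LYP-D3(BJ)/def2-SVP, serves both levels; by reaction energy is meant the difference between the separate, relaxed molecules of the two sides. At B3LYP/def2-SVP this step's reaction energy is -81.0 kcal/mol; at B3LYP-D3(BJ)/def2-SVP it is -88.2 kcal/mol: the reaction energy shifts by -7.2 kcal/mol. In this class, with 231 steps counted, the shift has a median of -7.0 kcal/mol, eight of ten from -8.5 kcal/mol to -5.4 kcal/mol; among those counted, this step lies inside that span. On a further step of the class, the reaction energy at B3LYP-D3(BJ)/def2-SVP is estimated as the one at B3LYP/def2-SVP less 7.0 kcal/mol, allowing 1.6 kcal/mol (how far that span reaches from its median); such a margin covers the move from one level to the other and says nothing of the error left at the second. Applied to this step, the rule turns -81.0 kcal/mol into -88.0 kcal/mol (less 7.0 kcal/mol), where B3LYP-D3(BJ)/def2-SVP gives -88.2 kcal/mol, a gap of 0.2 kcal/mol, inside the margin.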